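The question is by what path the two reactants of `[CH:4]#[CH:2].C[N:7]([CH:8]=O)[CH2:5]O>>O=[CH:8][CH:2]=[CH2:4].C/[N:7]=[CH:5]\O` turn into the two products, and how high the barrier on that path is. Two bonds have to be made, C4-H5 and C8-C2, and two have to be broken, C5-H5 and N7-C8. One reactant, `[CH:4]#[CH:2]`, brings the carbons C4 and C2, joined by a triple bond. The other, `C[N:7]([CH:8]=O)[CH2:5]O`, has N7 bonded to a methyl group, to the formyl carbon C8 and to C5, and C5 bears a hydroxyl group and the hydrogen H5. So H5 has to pass from C5 to C4, and C8 has to pass from N7 to C2. The formyl group then sits on C2 in `[CH2:4]=[CH:2][CH:8]=O`, where the oxygen is still on C8 and the former H5 is on C4. The other product, `C/[N:7]=[CH:5]\O`, keeps the methyl group on N7 and the hydroxyl group on C5. C5-N7 rises to a double bond, and the triple bond C2-C4 ends as the double bond of the drawn product. The reacting atoms C4, H5, C5, N7, C8 and C2 form a ring of six atoms at the transition state.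

Where on the path does the transition state lie? Which bonds have come further there? Do the bonds change together or one after the other? How high is the barrier?

The numbers need a footing. Unless something else is named, an energy here is an electronic energy at B3LYP-D3(BJ)/def2-SVP in the gas phase, and a barrier is counted from the complex of the two partners. By bond order is meant the Wiberg bond order in the IAO basis, by charge the IAO charge.

To look at are H5 with its two partners C5 and C4, and then C8 with its two partners N7 and C2. On the computed path, at 24% of the stretch of the path in which the bonds change the electronic energy at B3LYP-D3(BJ)/def2-SVP in the gas phase is 46.9 kcal/mol above the complex of the two partners, with C4-H5 at 1.25 Å (bond order 0.59), C8-C2 at 2.24 Å (0.28), C5-H5 at 1.50 Å (0.33), N7-C8 at 1.44 Å (1.00). On the transition state, the transition state lies at 24% of the stretch of the path in which the bonds change, and judged by how far the bond changes have come, the transition state is central. Now the four bonds against each other. At the transition state, C4-H5 is further along than C8-C2, and at the transition state, N7-C8 is less advanced than C5-H5. For the climb, the computed figure is a barrier in electronic energy above the complex of the two partners at B3LYP-D3(BJ)/def2-SVP in the gas phase that comes to 46.9 kcal/mol. Beside it stands a barrier in electronic energy above the complex of the two partners at ωB97M-V/def2-TZVP//B3LYP-D3(BJ)/def2-SVP in the gas phase that comes to 57.0 kcal/mol.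

Next look at the whole stretch, bond by bond. For H5, in the calculation, C4-H5 reaches half of its change at 21% of the stretch of the path in which the bonds change, and C5-H5 reaches half of its change at 21% of that stretch. For the two bonds at C8, C8-C2 reaches half of its change at 37% of that stretch, and N7-C8 reaches half of its change at 54% of that stretch. Do these changes fall into separate events? Along the path the bonds change in one stage. As for the sequence, along the path C4-H5 changes before C8-C2, and along the path N7-C8 lags behind C5-H5.

Now look at the other edge of the stretch, at C5-H5 and at the pair C8-C2 and N7-C8. On the same computed path, at 99% of the stretch of the path in which the bonds change the electronic energy at B3LYP-D3(BJ)/def2-SVP in the gas phase is 3.6 kcal/mol below the complex of the two partners, with C4-H5 at 1.09 Å (bond order 0.95), C8-C2 at 1.52 Å (0.99), C5-H5 at 2.45 Å (0.00), N7-C8 at 2.11 Å (0.21). At 99% of that stretch the path is not yet at its end: the energy there lies 14.8 kcal/mol above the minimum at the product end of the path. Overall, the calculation gives a -18.4 kcal/mol reaction energy in electronic energy between the minima at the two ends of the path at B3LYP-D3(BJ)/def2-SVP in the gas phase.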